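Notes to self on a pair of methoxy shifts. Read the drawings before anything else. The amino member is `C=[C:4]=[CH:1][CH:9](N)[O:6]C>>C=[C:4]([O:6]C)/[CH:1]=[CH:9]\N`, the hydrogen member is `C=[C:4]=[CH:1][CH2:9][O:6]C>>C=[C:4]([O:6]C)[CH:1]=[CH2:9]`. In both reactants O6 carries a methyl group and is bonded to C9, a saturated carbon. C9 is bonded to C1, and C1 is the end of an allene whose middle carbon is C4. In both products O6 sits on C4. Between reactant and product C4-O6 forms and C9-O6 breaks. C1-C4 drops to a single bond and C1-C9 rises to a double bond, so the product is a diene. The reacting atoms C9, C1, C4 and O6 make a ring of four atoms at the saddle point.

The one change sits on C9, the atom whose bond to oxygen breaks. One member has an amino group there, the other a hydrogen. Everything else is the same in the drawings.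

What would one guess from the structures alone? The forecaster reasoned that a shift of this kind should have a saddle point with strong charge separation. It pictured the oxygen as carrying negative character and expected the three carbons to carry positive character. The forecaster argued that the nitrogen lone pair on C9 would take up part of that positive charge. The hydrogen member was expected to have nothing of that sort to offer. The forecaster judged that the product side would not be what separates the two.

Conventions before any energy: the level is B3LYP-D3/TZVP in the gas phase and the energies are given in electronic energy, unless something else is named; a barrier is counted from the reactant as the data set optimised it on its own. The energies are the RGD1 data set's own, at B3LYP-D3/TZVP; the set assigned each saddle point to its reaction with a trained classifier and reports no path followed from any of them at a DFT level; bond orders and charges are ours, at B3LYP-D3(BJ)/def2-SVP on the data set's geometries.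

On the two barriers: the blind forecast that the amino member would have the lower barrier holds: the barrier in electronic energy at B3LYP-D3/TZVP in the gas phase (above the reactant as the data set optimised it on its own) for the hydrogen member, 58.7 kcal/mol, is higher than that for the amino member, 46.2 kcal/mol. From one member to the other, the calculation gives this difference: the barrier in electronic energy at B3LYP-D3/TZVP in the gas phase (above the reactant as the data set optimised it on its own) of the amino member lies 12.5 kcal/mol below that of the hydrogen member. On the size of the gap: the blind forecast of 12.0 kcal/mol for the gap by which the amino member would lie below the other, both barriers taken in electronic energy at B3LYP-D3/TZVP in the gas phase (above the reactant as the data set optimised it on its own), came out 0.5 kcal/mol too small, which counts as a hit.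

Now the two saddle points, bond by bond. The changed group stands on C9. The bond to ask about next is C9-O6. By the calculation, C9-O6 at the transition state of the amino member, 2.15 Å, is longer than that bond at the transition state of the hydrogen member, 1.96 Å. Then the new bond: O6-C4 at the transition state of the hydrogen member, 1.95 Å, is shorter than C4-O6 at the transition state of the amino member, 2.04 Å. Within the hydrogen member, O6-C4 at the transition state of the hydrogen member, 1.95 Å, and C9-O6, 1.96 Å, are about the same. Within the amino member, C4-O6 at the transition state of the amino member, 2.04 Å, is shorter than C9-O6, 2.15 Å.

For how far the bonds have changed I need a definition: bond orders are Wiberg bond orders in the IAO basis, at B3LYP-D3(BJ)/def2-SVP on the data set's geometries. For the amino member the calculation finds that C9-O6 is further along than C4-O6 at the transition state of the amino member. On how evenly the bonds change: the synchronicity at the transition state of the hydrogen member, 0.91, is larger than that at the transition state of the amino member, 0.68. On the mean share: the mean share of their change in bond order that the two forming and breaking bonds have made at the transition state of the hydrogen member, 46%, and that at the transition state of the amino member, 50%, are about the same, and the transition state is central in both members.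

The product side, for completeness: the reaction energy in electronic energy at B3LYP-D3/TZVP in the gas phase (between the molecules of the two sides, each as the data set optimised it on its own) for the amino member, -23.8 kcal/mol, is lower than that for the hydrogen member, -19.4 kcal/mol.

Does the C9-O6 distance at the transition state go along with the barrier here?

In this pair the lower barrier in electronic energy at B3LYP-D3/TZVP in the gas phase goes with the longer C9-O6 distance at the transition state.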